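`C1CC[S:8]C1.CC[CH:7](CC)[Br:4]`

Study notes, one step. C7 carries two ethyl groups, one hydrogen and Br4. The sulfide is a five-membered ring of four carbons and one sulfur. S8 is that sulfur, with a methylene carbon on either side and no formal charge as drawn.

The reaction as drawn: `C1CC[S:8]C1.CC[CH:7](CC)[Br:4]>>CC[CH:7](CC)[S+:8]1CCCC1.[Br-:4]`.

As drawn, from left to right, this step is a bimolecular alkylation of a sulfide by an alkyl halide to a sulfonium salt.

S8-C7 forms and C7-Br4 breaks. That makes two bonds to follow, and every other bond stays as drawn. On the right, S8 has three carbons on it and a positive formal charge, and the bromine stands alone as bromide.

From the structures one would expect a single concerted stage, with one saddle and no intermediate. The forecaster reasoned that the two ethyl groups would get in the way of the incoming sulfide. It also reasoned that the same groups would help carry partial positive charge on C7 at the saddle. Bromide should leave readily. Sulfur should be a soft, well-matched partner for the carbon-bromine bond. The neutral sulfur would still have to take on positive charge itself. The forecaster judged the height of the barrier from that balance. The forecaster reasoned that charge would have to be generated as the bonds change. The forecaster expected C7-Br4 to stretch ahead of the growth of S8-C7. The forecaster concluded that the transition state would be central.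

Now the path, starting from the reactant end. Note to self: energies are given in electronic energy at B3LYP-D3(BJ)/ma-def2-SVP (with p functions on hydrogen) in a conductor-like polarizable continuum model of acetonitrile, unless something else is named, and a barrier is counted from the complex of the two partners; the geometries were optimised in that medium too. Also, by bond order is meant the Wiberg bond order in the IAO basis.

Start with the atoms S8, C7 and Br4. At 3% of the stretch of the path in which the bonds change the electronic energy at B3LYP-D3(BJ)/ma-def2-SVP (with p functions on hydrogen) in a conductor-like polarizable continuum model of acetonitrile is 6.0 kcal/mol above the complex of the two partners, with S8-C7 at 3.23 Å (bond order 0.02), C7-Br4 at 2.23 Å (0.79).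

Where does the transition state lie? The transition state lies at 48% of the stretch of the path in which the bonds change. The blind forecast that the transition state would be central holds: judged by how far the bond changes have come, the transition state is central.

How high does it stand? The climb comes out as a barrier of 15.1 kcal/mol in electronic energy above the complex of the two partners at B3LYP-D3(BJ)/ma-def2-SVP (with p functions on hydrogen) in a conductor-like polarizable continuum model of acetonitrile. Beside it stands a barrier of 21.2 kcal/mol in electronic energy above the complex of the two partners at ωB97M-V/def2-TZVP//B3LYP-D3(BJ)/ma-def2-SVP (with p functions on hydrogen) in a conductor-like polarizable continuum model of acetonitrile. On the height, the blind forecast of 22.0 kcal/mol for the barrier in electronic energy above the complex of the two partners at B3LYP-D3(BJ)/ma-def2-SVP (with p functions on hydrogen) in a conductor-like polarizable continuum model of acetonitrile lies 6.9 kcal/mol over the calculated value.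

Next, the two bonds at the saddle. At the transition state, C7-Br4 is further along than S8-C7. For each bond on its own, C7-Br4 is half changed at 37% of the stretch of the path in which the bonds change, and S8-C7 is half changed at 63% of that stretch. As for the sequence, the blind forecast that C7-Br4 would change before S8-C7 along the path has the numbers leaning in its favour: they put C7-Br4 ahead, though not by enough on every measure for a firm call.

Now the shape of the path. The forecast that the path would run in one stage holds: the path runs in one stage.

Then look at S8-C7 and C7-Br4 once more. At 74% of the stretch of the path in which the bonds change the electronic energy at B3LYP-D3(BJ)/ma-def2-SVP (with p functions on hydrogen) in a conductor-like polarizable continuum model of acetonitrile is 11.2 kcal/mol above the complex of the two partners, with S8-C7 at 2.39 Å (bond order 0.59), C7-Br4 at 3.04 Å (0.09). The point at 74% of that stretch is not the path's end: its energy stands 16.0 kcal/mol above the minimum at the product end of the path. The calculation gives a reaction energy in electronic energy between the minima at the two ends of the path at B3LYP-D3(BJ)/ma-def2-SVP (with p functions on hydrogen) in a conductor-like polarizable continuum model of acetonitrile that comes to -4.8 kcal/mol.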